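In `C[C:6]([O:9][C@@H:1](c1ccc(F)cc1)[CH:3]=[CH2:5])=[CH2:4]>>C[C:6](=[O:9])[CH2:4][CH2:5]/[CH:3]=[CH:1]\c1ccc(F)cc1`, C1 of the reactant carries a fluorophenyl ring and a hydrogen, and it is bound to O9 and to C3. C3 is double-bonded to the terminal methylene carbon C5. On the far side of O9 stands C6, which bears a methyl group and is double-bonded to the terminal methylene carbon C4.

What must change? C4-C5 forms and O9-C1 breaks. C6-O9 and C1-C3 each rise to a double bond, while C4-C6 and C3-C5 each drop to a single bond. At the transition state the reacting atoms form a ring of six atoms, in a boat. As drawn, from left to right, this step is a Claisen-type [3,3]-sigmatropic rearrangement of an allyl vinyl or allyl aryl ether, sulfide or amine.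

What do the structures lead one to anticipate? The forecaster reasoned that the fluorophenyl ring should stabilise positive charge developing at C1. The forecaster expected the methyl group on C6 to aid formation of the carbonyl. Both effects should lower the barrier. The boat should push it back up through eclipsing and poorer orbital alignment. The forecaster reasoned that a strong carbonyl pi bond and a new carbon-carbon sigma bond should outweigh the pi bonds given up. Conjugation of the new alkene with the ring should add to the gain, and the cis alkene should take a part of it back.

How high is the climb? Unless something else is named, an energy here is an electronic energy at ωB97M-V/def2-TZVP on geometries from B3LYP-D3(BJ)/def2-SVP in the gas phase and a barrier is counted from the reactant at its lowest located minimum. The calculation arrives at a 34.9 kcal/mol barrier in electronic energy above the reactant at its lowest located minimum at ωB97M-V/def2-TZVP//B3LYP-D3(BJ)/def2-SVP in the gas phase. The blind forecast of 28.0 kcal/mol for the barrier in electronic energy above the reactant at its lowest located minimum at ωB97M-V/def2-TZVP//B3LYP-D3(BJ)/def2-SVP in the gas phase was 6.9 kcal/mol too low.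

Does the kind of energy matter? Zero-point vibration enters next, giving a 33.7 kcal/mol barrier in electronic energy with zero-point energy above the reactant at its lowest located minimum at ωB97M-V/def2-TZVP//B3LYP-D3(BJ)/def2-SVP in the gas phase. Thermal terms then yield a 33.4 kcal/mol barrier in enthalpy above the reactant at its lowest located minimum at ωB97M-V/def2-TZVP//B3LYP-D3(BJ)/def2-SVP in the gas phase. The entropy term brings a 34.3 kcal/mol barrier in free energy (harmonic, 1 atm) above the reactant at its lowest located minimum at ωB97M-V/def2-TZVP//B3LYP-D3(BJ)/def2-SVP in the gas phase, and the treatment of low modes brings a 34.0 kcal/mol barrier in free energy (low modes after Grimme, 1 atm) above the reactant at its lowest located minimum at ωB97M-V/def2-TZVP//B3LYP-D3(BJ)/def2-SVP in the gas phase. The standard state of a dissolved species is the reference concentration to which its free energy is referred. On that footing the two values are a 34.3 kcal/mol barrier in free energy (harmonic, 1 M) above the reactant at its lowest located minimum at ωB97M-V/def2-TZVP//B3LYP-D3(BJ)/def2-SVP in the gas phase and a 34.0 kcal/mol barrier in free energy (low modes after Grimme, 1 M) above the reactant at its lowest located minimum at ωB97M-V/def2-TZVP//B3LYP-D3(BJ)/def2-SVP in the gas phase.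

What do other levels give on the same geometries? With the saddle point and the minima on both sides kept as optimised at B3LYP-D3(BJ)/def2-SVP, the barrier in electronic energy above the reactant at its lowest located minimum in the gas phase comes to 27.9 kcal/mol at B3LYP-D3(BJ)/def2-SVP, 28.7 kcal/mol at B3LYP/6-31G(d), 26.5 kcal/mol at B3LYP-D3(BJ)/def2-TZVP and 34.9 kcal/mol at ωB97M-V/def2-TZVP. Taking the smaller basis without dispersion first, going from B3LYP-D3(BJ)/def2-SVP to B3LYP/6-31G(d)//B3LYP-D3(BJ)/def2-SVP, in electronic energy in the gas phase, moves the barrier, counted from the reactant at its lowest located minimum, by 0.8 kcal/mol: the two values count as about the same. For the triple-zeta basis, going from B3LYP-D3(BJ)/def2-SVP to B3LYP-D3(BJ)/def2-TZVP//B3LYP-D3(BJ)/def2-SVP, in electronic energy in the gas phase, lowers the barrier, counted from the reactant at its lowest located minimum, by 1.4 kcal/mol.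

Does a surrounding medium change the climb? In the first solvent, the barrier, counted from the reactant at its lowest located minimum, moves by 0.2 kcal/mol on the way from the gas phase into a conductor-like polarizable continuum model of toluene, at B3LYP-D3(BJ)/def2-SVP, in electronic energy: the two values count as about the same. The second model gives a further answer: the barrier, counted from the reactant at its lowest located minimum, moves by 0.6 kcal/mol on the way from the gas phase into the SMD (solvation model based on density) continuum model of toluene, at B3LYP-D3(BJ)/def2-SVP, in electronic energy: the two values count as about the same. In the polar solvent, the barrier, counted from the reactant at its lowest located minimum, moves by 0.3 kcal/mol on the way from the gas phase into a conductor-like polarizable continuum model of acetonitrile, at B3LYP-D3(BJ)/def2-SVP, in electronic energy: the two values count as about the same. Its second model completes the set: the barrier, counted from the reactant at its lowest located minimum, moves by 0.3 kcal/mol on the way from the gas phase into the SMD (solvation model based on density) continuum model of acetonitrile, at B3LYP-D3(BJ)/def2-SVP, in electronic energy: the two values count as about the same.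

Where does the step lead? The path ends with a reaction energy of -22.4 kcal/mol in electronic energy between the minima at the two ends of the path at ωB97M-V/def2-TZVP//B3LYP-D3(BJ)/def2-SVP in the gas phase. Beside it stands a reaction energy of -23.1 kcal/mol in electronic energy between the minima at the two ends of the path at B3LYP-D3(BJ)/def2-SVP in the gas phase. The calculation also holds a reaction energy of -20.4 kcal/mol in electronic energy between the reactant and the product, each at its lowest located minimum at ωB97M-V/def2-TZVP//B3LYP-D3(BJ)/def2-SVP in the gas phase. The blind forecast of -20.0 kcal/mol for the reaction energy in electronic energy between the reactant and the product, each at its lowest located minimum at ωB97M-V/def2-TZVP//B3LYP-D3(BJ)/def2-SVP in the gas phase was 0.4 kcal/mol too high, which counts as a hit.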